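Student: Two molecules go in and one comes out here; which bonds change, and what does the calculation make of the step?

Tutor: Start with the groups around the reacting atoms in the drawing: `CC(=O)[C:9]#[N+:8][N-:4]C.C[C@@H](C(F)(F)F)[CH:5]=[O:1]>>CC(=O)[C:9]1=[N:8][N:4](C)[C@H:5]([C@@H](C)C(F)(F)F)[O:1]1`.

The step drawn here, read from left to right, is a 1,3-dipolar cycloaddition of a nitrile imine to a carbonyl group.

In the left-hand molecule, the chain of C9, N8 and N4 carries an acetyl group on C9 and a methyl group on N4. N8 bears a formal plus charge and N4 a formal minus charge, and a triple bond joins C9 to N8. The second molecule is an aldehyde, with C5 as its carbonyl carbon and O1 as its carbonyl oxygen. The atom next to C5 is a stereocentre bearing a methyl group and a trifluoromethyl group.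

The product is one neutral molecule with a five-membered ring of O1, C9, N8, N4 and C5. Two bonds are new on this side: C9-O1 forms between the carbon end of the chain and the carbonyl oxygen, and N4-C5 forms between the nitrogen end of the chain and the carbonyl carbon. O1-C5 drops to a single bond. C9-N8, drawn triple on the left, is drawn double in the ring. The formal charges on N8 and N4 are gone on the product side. C5 is a stereocentre of its own in the product, drawn with a defined configuration.

The class is one in which two molecules become one; geometries, harmonic frequencies and energies are all computed at B3LYP-D3(BJ)/def2-SVP in the gas phase; the two reaction energies told here are taken between the separate, relaxed molecules of the two sides, as the product side's energy less the reactant side's; each species counts as an ideal gas at 1 atm, 298.15 K.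

This step's reaction energy: -55.0 kcal/mol in electronic energy, -34.9 kcal/mol in free energy; the correction is +20.1 kcal/mol.

The entropy term alone comes to +16.6 kcal/mol: the product is one molecule where two moved and turned freely, and that motion is now vibration; the rest of the correction, +3.5 kcal/mol, is zero-point energy and thermal enthalpy.

Taking every class together, over 22,021 computed steps in which two molecules become one, none larger than 28 non-hydrogen atoms, the corrections centre on a median of +18.1 kcal/mol, with four in five between +16.1 kcal/mol and +19.7 kcal/mol; a step of an unknown class can go by this: add 18.1 kcal/mol to its electronic reaction energy, give or take 2.0 kcal/mol. The margin is too narrow for some kinds of joining, though, whose correction is only about 15 kcal/mol.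

In this one class 67 steps are counted: median correction +19.0 kcal/mol, four fifths of them between +17.7 kcal/mol and +20.1 kcal/mol; the step told here stands at the upper end of that range.

For a further step of the class: add 19.0 kcal/mol to its electronic reaction energy to obtain the one in free energy; margin 1.3 kcal/mol (how far that range reaches from its median); a margin here is on the correction alone, not on the reaction energy's own accuracy.

On this step, by the count of molecules alone, -55.0 kcal/mol plus 18.1 kcal/mol gives -36.9 kcal/mol, 2.0 kcal/mol from the computed -34.9 kcal/mol: inside the count's margin of 2.0 kcal/mol.

By the class's rule the estimate is -55.0 kcal/mol plus 19.0 kcal/mol, or -36.0 kcal/mol: a gap of 1.1 kcal/mol to the computed -34.9 kcal/mol, inside that rule's margin of 1.3 kcal/mol; the nearer estimate is the class's.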